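`CO[C@@H:3]([CH2:6][CH:9]=[CH2:7])[CH:4]=[CH2:5]`

Two sigma bonds carry this rearrangement: C7-C5 forms and C6-C3 breaks. In the reactant `CO[C@@H:3]([CH2:6][CH:9]=[CH2:7])[CH:4]=[CH2:5]`, C3 is the stereocentre that bears the methoxy group, and two arms leave it: a vinyl arm, C4 and C5, and an allyl arm, C6, C9 and C7. The two terminal methylene carbons, C5 and C7, are the ends that have to meet. As the structures are drawn, C3-C4 rises to a double bond and C9-C6 rises to a double bond, while C4-C5 drops to a single bond and C7-C9 drops to a single bond. The product `CO/[CH:3]=[CH:4]/[CH2:5][CH2:7][CH:9]=[CH2:6]` therefore holds the methoxy group on an alkene carbon, C3, and keeps a terminal alkene at the other end of the chain. At the saddle point the reacting atoms form a ring of six atoms, and its shape is a boat.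

The saddle point and the minima on both sides were optimised at B3LYP-D3(BJ)/def2-SVP in the gas phase, and each further level enters as a single point on those structures. What remains open can be put as questions. How high is the barrier at the level of the geometries? How much does the number move when another level is applied to the same structures, and in which direction? As to the convention, what follows is electronic energy at B3LYP-D3(BJ)/def2-SVP in the gas phase wherever nothing else is named, with each barrier counted from the reactant at its lowest located minimum.

The shifts come ahead of the absolute values, and the levels are taken by name. For the first pair, going from B3LYP-D3(BJ)/def2-SVP to M06-2X/def2-SVP//B3LYP-D3(BJ)/def2-SVP, in electronic energy in the gas phase, raises the barrier, counted from the reactant at its lowest located minimum, by 6.7 kcal/mol. With the other basis set under the same name, going from B3LYP-D3(BJ)/def2-SVP to M06-2X/6-311+G(d,p)//B3LYP-D3(BJ)/def2-SVP, in electronic energy in the gas phase, raises the barrier, counted from the reactant at its lowest located minimum, by 6.5 kcal/mol. Next, going from B3LYP-D3(BJ)/def2-SVP to PBE0-D3(BJ)/def2-TZVP//B3LYP-D3(BJ)/def2-SVP, in electronic energy in the gas phase, raises the barrier, counted from the reactant at its lowest located minimum, by 2.2 kcal/mol. For the remaining two levels, going from B3LYP-D3(BJ)/def2-SVP to ωB97M-V/def2-SVP//B3LYP-D3(BJ)/def2-SVP, in electronic energy in the gas phase, raises the barrier, counted from the reactant at its lowest located minimum, by 9.6 kcal/mol. Finally, going from B3LYP-D3(BJ)/def2-SVP to ωB97X-D/6-311+G(d,p)//B3LYP-D3(BJ)/def2-SVP, in electronic energy in the gas phase, raises the barrier, counted from the reactant at its lowest located minimum, by 8.2 kcal/mol.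

These statements concern this one boat-shaped saddle point and these levels only. For the absolute heights, the calculation gives a 38.8 kcal/mol barrier in electronic energy above the reactant at its lowest located minimum at B3LYP-D3(BJ)/def2-SVP in the gas phase. The same order of levels then applies, and the calculation gives a 45.5 kcal/mol barrier in electronic energy above the reactant at its lowest located minimum at M06-2X/def2-SVP//B3LYP-D3(BJ)/def2-SVP in the gas phase. It gives a 45.2 kcal/mol barrier in electronic energy above the reactant at its lowest located minimum at M06-2X/6-311+G(d,p)//B3LYP-D3(BJ)/def2-SVP in the gas phase. Then comes a 41.0 kcal/mol barrier in electronic energy above the reactant at its lowest located minimum at PBE0-D3(BJ)/def2-TZVP//B3LYP-D3(BJ)/def2-SVP in the gas phase. The calculation further gives a 48.4 kcal/mol barrier in electronic energy above the reactant at its lowest located minimum at ωB97M-V/def2-SVP//B3LYP-D3(BJ)/def2-SVP in the gas phase. The series of barriers closes with a 47.0 kcal/mol barrier in electronic energy above the reactant at its lowest located minimum at ωB97X-D/6-311+G(d,p)//B3LYP-D3(BJ)/def2-SVP in the gas phase.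

What does the exchange of one sigma bond for another return in energy? At the level of the geometries the calculation gives a reaction energy of -4.2 kcal/mol in electronic energy between the separate, relaxed molecules of the two sides at B3LYP-D3(BJ)/def2-SVP in the gas phase. For the next two levels it gives a reaction energy of -4.0 kcal/mol in electronic energy between the separate, relaxed molecules of the two sides at M06-2X/def2-SVP//B3LYP-D3(BJ)/def2-SVP in the gas phase and a reaction energy of -2.9 kcal/mol in electronic energy between the separate, relaxed molecules of the two sides at M06-2X/6-311+G(d,p)//B3LYP-D3(BJ)/def2-SVP in the gas phase. Then comes a reaction energy of -4.5 kcal/mol in electronic energy between the separate, relaxed molecules of the two sides at PBE0-D3(BJ)/def2-TZVP//B3LYP-D3(BJ)/def2-SVP in the gas phase. The last two entries are a reaction energy of -3.3 kcal/mol in electronic energy between the separate, relaxed molecules of the two sides at ωB97M-V/def2-SVP//B3LYP-D3(BJ)/def2-SVP in the gas phase and a reaction energy of -3.4 kcal/mol in electronic energy between the separate, relaxed molecules of the two sides at ωB97X-D/6-311+G(d,p)//B3LYP-D3(BJ)/def2-SVP in the gas phase.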